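Which bonds have to be made in `C[C:5]#[N+:8][S-:6].C[C:4](C)=[CH:2]OC(F)(F)F>>C[C:5]1=[N:8][S:6][C:4](C)(C)[C@@H:2]1OC(F)(F)F`? Read the labels and you find two: C5-C2 forms and S6-C4 forms. And what gives way? Nothing is drawn as broken outright. C2-C4 drops to a single bond, and C5-N8, drawn triple on the left, is drawn double on the right.

Now look at the two molecules. The left-hand one carries a methyl group on C5, a formal plus on N8 and a formal minus on S6. The other has two methyl groups on C4 and, on C2, a hydrogen and a trifluoromethoxy group. On the right, C5, N8, S6, C4 and C2 stand in a five-membered ring. The step drawn here, read from left to right, is a 1,3-dipolar cycloaddition of a nitrile sulfide to an alkene.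

Where was the path found? The saddle point and the minima on both sides were optimised at B3LYP-D3(BJ)/def2-SVP, and every other level you meet here is a single point on those geometries. Two questions lie open. How high is the barrier at each level? And how far apart do the levels stand for this one saddle point?

One convention for what comes: barriers are counted from the separated molecules; unless something else is named they are given in electronic energy, in the gas phase, at B3LYP-D3(BJ)/def2-SVP. Start where the geometries were found: the step has a 7.7 kcal/mol barrier in electronic energy above the separated molecules at B3LYP-D3(BJ)/def2-SVP in the gas phase. Now keep the basis set and take the other functional, and the calculation gives a 7.5 kcal/mol barrier in electronic energy above the separated molecules at PBE0-D3(BJ)/def2-SVP//B3LYP-D3(BJ)/def2-SVP in the gas phase. And with the other basis set on that functional? Here you read a 10.6 kcal/mol barrier in electronic energy above the separated molecules at PBE0-D3(BJ)/def2-TZVP//B3LYP-D3(BJ)/def2-SVP in the gas phase.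

What about the far end of the path? Take the levels in the same order, and the step has a reaction energy in electronic energy between the separate, relaxed molecules of the two sides at B3LYP-D3(BJ)/def2-SVP in the gas phase that comes to -41.4 kcal/mol. Next comes a reaction energy in electronic energy between the separate, relaxed molecules of the two sides at PBE0-D3(BJ)/def2-SVP//B3LYP-D3(BJ)/def2-SVP in the gas phase that comes to -49.3 kcal/mol. The third entry for you to note is a reaction energy in electronic energy between the separate, relaxed molecules of the two sides at PBE0-D3(BJ)/def2-TZVP//B3LYP-D3(BJ)/def2-SVP in the gas phase that comes to -46.5 kcal/mol.

Back to the saddle point, and now to the shifts, level by level. Set against B3LYP-D3(BJ)/def2-SVP, PBE0-D3(BJ)/def2-SVP//B3LYP-D3(BJ)/def2-SVP moves the barrier, counted from the separated molecules, by 0.2 kcal/mol, which counts as about the same, both in electronic energy in the gas phase. What do you get for the remaining level? Set against B3LYP-D3(BJ)/def2-SVP, PBE0-D3(BJ)/def2-TZVP//B3LYP-D3(BJ)/def2-SVP raises the barrier, counted from the separated molecules, by 2.8 kcal/mol, both in electronic energy in the gas phase.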